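Question: for the addition of `C[C:8](C)=[N+:9]=[N-:3]` to `C/[CH:1]=[CH:2]/SC`, state which bonds change and how high the computed barrier is at each level of theory applied to it.

Answer: the bonds change within a ring of five reacting atoms at the saddle point, made up of C8, N9, N3, C1 and C2. The labelled reaction is `C[C:8](C)=[N+:9]=[N-:3].CS/[CH:2]=[CH:1]/C>>CS[C@@H:2]1[C:8](C)(C)[N:9]=[N:3][C@H:1]1C`. In the reactant `C[C:8](C)=[N+:9]=[N-:3]`, C8 carries two methyl groups and is joined to N9, which bears the formal positive charge; N3, the terminal nitrogen, bears the formal negative charge. In `CS/[CH:2]=[CH:1]/C`, C2 carries the methylthio group and C1 carries a methyl group. Two bonds form: C8-C2 is a new bond between carbon atoms, and N3-C1 is a new bond between nitrogen and carbon. As drawn, C8-N9 drops to a single bond and C2-C1 drops to a single bond. The product `CS[C@H]1[C@H](C)N=NC1(C)C` holds these five atoms in one ring, with the double bond between the two nitrogen atoms.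

What does it cost to reach the saddle point, and how does that number depend on the level chosen? The convention comes first: barriers are counted from the separated molecules; unless something else is named they are given in electronic energy, in the gas phase, at B3LYP-D3(BJ)/def2-SVP. The saddle point and the minima on both sides were optimised at that level, and every other level is a single point on those structures. At the geometry's own level the calculation finds a 12.0 kcal/mol barrier in electronic energy above the separated molecules at B3LYP-D3(BJ)/def2-SVP in the gas phase. The step ends with a reaction energy of -34.0 kcal/mol in electronic energy between the separate, relaxed molecules of the two sides at B3LYP-D3(BJ)/def2-SVP in the gas phase.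

Next in line is the second level, for which the single points yield a 14.0 kcal/mol barrier in electronic energy above the separated molecules at M06-2X/6-31G(d)//B3LYP-D3(BJ)/def2-SVP in the gas phase. Set against B3LYP-D3(BJ)/def2-SVP, M06-2X/6-31G(d)//B3LYP-D3(BJ)/def2-SVP raises the barrier, counted from the separated molecules, by 2.0 kcal/mol, both in electronic energy in the gas phase. For the whole step the same level has a reaction energy of -43.4 kcal/mol in electronic energy between the separate, relaxed molecules of the two sides at M06-2X/6-31G(d)//B3LYP-D3(BJ)/def2-SVP in the gas phase.

The third level assigns the step a 15.6 kcal/mol barrier in electronic energy above the separated molecules at ωB97X-D/6-311+G(d,p)//B3LYP-D3(BJ)/def2-SVP in the gas phase. Its value for the whole step is a reaction energy of -41.0 kcal/mol in electronic energy between the separate, relaxed molecules of the two sides at ωB97X-D/6-311+G(d,p)//B3LYP-D3(BJ)/def2-SVP in the gas phase. As for the shift, set against B3LYP-D3(BJ)/def2-SVP, ωB97X-D/6-311+G(d,p)//B3LYP-D3(BJ)/def2-SVP raises the barrier, counted from the separated molecules, by 3.7 kcal/mol, both in electronic energy in the gas phase.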